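In `CC(=O)[C:8]#[N+:2][S-:7].C1CC[C:5](=[O:9])C1>>CC(=O)[C:8]1=[N:2][S:7][O:9][C:5]12CCCC2`, two bonds have to be made, C8-C5 and S7-O9, and C8-N2 and C5-O9 each have to give up one of their bonds. The step drawn here, read from left to right, is a 1,3-dipolar cycloaddition of a nitrile sulfide to a carbonyl group. This way round is one of two ways in which these two partners could add; calculation alone does not settle which way such partners take in an experiment. The left side holds two molecules. The nitrile sulfide `CC(=O)[C:8]#[N+:2][S-:7]` is a chain of C8, N2 and S7, with a triple bond between C8 and N2, a formal positive charge on N2 and a formal negative charge on S7; an acetyl group stands on C8. The second molecule, `[O:9]=[C:5]1CCCC1`, is cyclopentanone, a five-membered carbocycle in which the ring carbon C5 bears the carbonyl oxygen O9. The right side holds one molecule, `CC(=O)[C:8]1=[N:2][S:7][O:9][C:5]12CCCC2`. The new bond C8-C5 joins the carbon end of the nitrile sulfide to the carbonyl carbon, and the new bond S7-O9 joins its sulfur end to the carbonyl oxygen. A five-membered ring of C8, N2, S7, O9 and C5 closes in this way. C5-O9 drops to a single bond, and C8-N2 is drawn as a double bond in the product. The product carries no formal charges. C5 is now a spiro centre, shared by the new ring and the carbocycle of the ketone. Everything here is at B3LYP-D3(BJ)/def2-SVP in the gas phase, the geometries and harmonic frequencies too; for both reaction energies the reactant side's energy is taken off the product side's: a difference between the separate, relaxed molecules of the two sides; the class is one in which two molecules become one; free energies are for ideal gases at 298.15 K, each species at 1 atm. The correction of this step is +17.2 kcal/mol: its reaction energy is -18.3 kcal/mol in electronic energy and -1.1 kcal/mol in free energy. By itself the entropy term is +14.9 kcal/mol: of two molecules' translation and rotation only one molecule's is left in the product; the rest of the correction, +2.3 kcal/mol, is zero-point energy and thermal enthalpy. Class aside, over 22,021 computed steps in which two molecules become one, none larger than 28 non-hydrogen atoms, the corrections centre on a median of +18.1 kcal/mol, with four in five between +16.1 kcal/mol and +19.7 kcal/mol; without a class to go by, the estimate is the electronic reaction energy plus 18.1 kcal/mol, give or take 2.0 kcal/mol. The margin is too narrow for some kinds of joining, though, whose correction is only about 15 kcal/mol. In this one class 63 steps are counted: median correction +17.1 kcal/mol, four fifths of them between +15.7 kcal/mol and +18.1 kcal/mol; this step lies inside that range. Knowing the class sharpens the estimate: add 17.1 kcal/mol to the electronic reaction energy of a further step to reach the one in free energy, margin 1.4 kcal/mol, that range's farthest reach from its median; the margins told here describe the correction's spread, not the reaction energy's accuracy. On this step the coarser rule gives -0.2 kcal/mol against -1.1 kcal/mol computed: 0.9 kcal/mol apart, inside the coarser rule's margin of 2.0 kcal/mol. With the class known, -18.3 kcal/mol plus 17.1 kcal/mol comes to -1.2 kcal/mol, which leaves 0.1 kcal/mol to the computed -1.1 kcal/mol, inside the class's margin of 1.4 kcal/mol; on this step the class's rule is the closer of the two. B3LYP-D3(BJ)/def2-SVP puts this step's electronic reaction energy too high: on the same geometries ωB97M-V/def2-TZVP gives -29.9 kcal/mol.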